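On the reacting atoms of `C[c:8]1o[c:5](C)[c:1](O)[cH:6]1>>C[C:8]12O[C:5]1(C)[C:1](O)=[CH:6]2` sit two methyl groups, one on C5 and one on C8, a hydroxyl group on C1 and a hydrogen on C6. The ring oxygen is bonded to both C5 and C8. A class means here the same pattern of bonds that form, break or change their order, between the same elements; its members are steps of two public data sets, computed anew.

What is the starting molecule? It is a furan, `C[c:8]1[cH:6][c:1](O)[c:5](C)o1`, a five-membered ring of four carbons and one oxygen. Going round the ring, the atoms run C8, oxygen, C5, C1, C6 and back to C8. Drawn with localised double bonds, the ring has one double bond at C5-C1 and one at C8-C6, with the single bond C1-C6 between them. The two methyl-bearing carbons, C5 and C8, are the ring carbons next to the oxygen, and they are not bonded to each other.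

Which bonds change? Four bonds take part, and one of them is new. C5-C8 forms, a carbon-carbon bond across the ring. C5-C1 drops to a single bond. C8-C6 drops to a single bond. C1-C6 rises to a double bond. No bond breaks as drawn: the oxygen stays on C5 and C8, no hydrogen moves, and the methyl and hydroxyl groups stay on their carbons.

What is new in the product? `C[C:8]12[CH:6]=[C:1](O)[C:5]1(C)O2` has two small rings sharing the new bond: a three-membered ring of C5, C8 and the oxygen, and a four-membered carbon ring of C5, C1, C6 and C8. C5 and C8 now each bear four single bonds, to a methyl group, the oxygen and two ring carbons. The one remaining double bond carries the hydroxyl group at C1, which makes this end of the product an enol.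

Barriers from the minimum at the reactant end of the path, in electronic energy, in the gas phase, on geometries optimised at B3LYP-D3(BJ)/def2-SVP. -1.6 kcal/mol: by so much this step's barrier moves from M06-2X/def2-TZVP, 98.1 kcal/mol, to ωB97M-V/def2-TZVP, 96.5 kcal/mol. Its class, 59 steps computed alike, has a median of -1.2 kcal/mol for that change, with eight of ten from -2.1 kcal/mol to -0.6 kcal/mol: this step lies inside that span. The barrier at M06-2X/def2-TZVP with the class's median added came within 0.9 kcal/mol of the barrier at ωB97M-V/def2-TZVP in eight of ten or more of these steps: allow for as much on a next step of the class. This step's own sum, 96.9 kcal/mol, misses its barrier at ωB97M-V/def2-TZVP by 0.4 kcal/mol: within the allowance; with nothing added the two barriers lie 1.6 kcal/mol apart; this step is itself among the 59 steps counted.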